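`C[C:1](CC[C:5](O)([OH:4])[CH3:7])=[O:2]`

Look first at what sits on the reacting atoms, and you will see two quite different carbons. C5 carries two hydroxyl groups, one of them O4-H4, and the methyl group C7; C1 is a ketone carbon, with O2 as its carbonyl oxygen and a methyl group of its own, and two methylene groups link C1 to C5. Here is the step as drawn: `C[C:1](CC[C:5](O)([OH:4])[CH3:7])=[O:2]>>C[C:1](CC[C:5](O)=[O:4])([OH:2])[CH3:7]`. A class here gathers steps in which the same bonds change; in this step a carbon-carbon bond forms, a hydrogen-oxygen bond forms, a carbon-carbon bond breaks, a hydrogen-oxygen bond breaks, a carbon-oxygen single bond becomes a double bond and a carbon-oxygen double bond becomes a single bond; its fellow members are steps that start from one molecule, from two public data sets, recomputed here. In the steps of one class the same bonds change and the same ones share an atom; the members have at most 10 non-hydrogen atoms.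

What does the drawing ask of these atoms? Take the carbon skeleton: C5-C7 breaks and C7-C1 forms. Now take the hydrogen: O4-H4 breaks and O2-H4 forms. C5-O4 rises to a double bond, and C1-O2 drops to a single bond. Which atoms take part? The reacting atoms C1, O2, H4, O4, C5 and C7 form a ring of six atoms at the saddle point. And what is new in the product? C5 is now a carboxylic acid carbon, with O4 double-bonded and a hydroxyl group on it; C1 is now a tertiary alcohol carbon, bearing C7, a second methyl group and the hydroxyl group O2-H4.

The geometries come from B3LYP-D3(BJ)/def2-SVP; the barriers, electronic energies in the gas phase, count from the minimum at the reactant end of the path. Between B3LYP-D3(BJ)/def2-SVP and ωB97M-V/def2-TZVP this step's barrier moves by +6.2 kcal/mol: from 56.1 kcal/mol to 62.3 kcal/mol. Among the 178 steps of its class computed alike the median move is +4.3 kcal/mol; between +1.9 kcal/mol and +7.0 kcal/mol lie eight of ten: this step lies inside that span. For a next step computed alike expect the barrier at ωB97M-V/def2-TZVP within 2.7 kcal/mol of its barrier at B3LYP-D3(BJ)/def2-SVP plus the class's median: the sum lay that near in eight of ten or more of the steps counted. If nothing is added, this step's barrier at B3LYP-D3(BJ)/def2-SVP is 6.2 kcal/mol off the one at ωB97M-V/def2-TZVP; with the median added the sum reads 60.4 kcal/mol and misses by 1.9 kcal/mol: within the allowance. This step is one of the 178 steps counted.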